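Anyone reading this step cold has two drawn structures and a list of the bonds that change, and no energy or distance from the calculation. Here is the step as drawn: `CC[C:6](=[O:1])/[CH:3]=[C:8](/C)[O:4][C:7](=O)C(F)(F)F>>CC/[C:6]([O:1][C:7](=O)C(F)(F)F)=[CH:3]/[C:8](C)=[O:4]`

As drawn, from left to right, this step is a 1,5-shift of an acyl group between the two oxygens of an enol ester of a 1,3-dicarbonyl compound.

Start with what the drawing shows. On the left, the trifluoroacetyl group is attached through C7 to O4, and O4 sits on C8, which carries the methyl group. O1 is a carbonyl oxygen on C6, which carries the ethyl group, and C3 links C6 to C8. On the right, the same acyl group is attached to O1, and O4 has become the carbonyl oxygen on C8. So O1-C7 forms and O4-C7 breaks. C6-C3 and C8-O4 each rise to a double bond, while O1-C6 and C3-C8 each drop to a single bond.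

The forecaster reasoned that O1 would attack C7 and that O4 would let go of it. It pictured C7 midway between the two oxygens. The forecaster reasoned that the two ends of the step would be nearly alike, with only ethyl and methyl trading places on the enol carbon. A central transition state should come from that, with similar distances from C7 to each oxygen. The forecaster judged O1 a somewhat weaker nucleophile than O4 a leaving group, so O1-C7 should be marginally the longer of the two. The forecaster inferred its barrier from two things that should help, an acyl carbon activated by the trifluoromethyl group and a skeleton already arranged for the shift.

Now the calculation. Energies are given in free energy (low modes after Grimme, 1 M) at PBE0-D3(BJ)/def2-SVP//B3LYP-D3(BJ)/def2-SVP in the gas phase, unless something else is named, and a barrier is counted from the reactant at its lowest located minimum. The climb comes out as a 7.6 kcal/mol barrier in free energy (low modes after Grimme, 1 M) above the reactant at its lowest located minimum at PBE0-D3(BJ)/def2-SVP//B3LYP-D3(BJ)/def2-SVP in the gas phase. The blind forecast of 22.0 kcal/mol for the barrier in free energy (low modes after Grimme, 1 M) above the reactant at its lowest located minimum at PBE0-D3(BJ)/def2-SVP//B3LYP-D3(BJ)/def2-SVP in the gas phase was 14.4 kcal/mol too high.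

Next, the two bonds to the acyl carbon. The new bond ends the path as O1-C7 measuring 1.36 Å at the product end of the path, and the saddle point has O1-C7 measuring 1.63 Å at the transition state. The forecast of 1.95 Å for O1-C7 was 0.32 Å too long. The bond being broken starts the path as O4-C7 measuring 1.36 Å at the reactant end of the path, and the saddle point has O4-C7 measuring 1.63 Å at the transition state. The forecast of 1.90 Å for O4-C7 was 0.27 Å too long. O1-C7 at the transition state, 1.63 Å, and O4-C7, 1.63 Å, are about the same.

Distances alone leave the rest of the molecule out, so the bond orders come next. By bond order is meant the Wiberg bond order in the IAO basis, by charge the IAO charge, at B3LYP-D3(BJ)/def2-SVP. The optimised saddle point has O1-C7 with a bond order of 0.57 at the transition state and O4-C7 with a bond order of 0.58. Along the carbon chain it has C6-C3 with a bond order of 1.36 and C3-C8 with a bond order of 1.37. Out toward the two oxygens it has C8-O4 with a bond order of 1.35 and O1-C6 with a bond order of 1.35.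

The charges can be followed atom by atom. The attacking oxygen goes from O1 with a charge of -0.42 e at the reactant end of the path to O1 with a charge of -0.35 e at the transition state. The departing oxygen goes from O4 with a charge of -0.31 e at the reactant end of the path to O4 with a charge of -0.35 e at the transition state. The acyl carbon between them has C7 with a charge of 0.50 e at the reactant end of the path and C7 with a charge of 0.50 e at the transition state.

How far has the transfer come at the saddle point? O1-C7 stands at 55% of its change in bond order, and O4-C7 stands at 44% of its change in bond order. The two forming and breaking bonds have made 49% of their change in bond order on average. The blind forecast that the transition state would be central holds: this is a central transition state.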